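Two trifluoromethyl groups and an ortho-chlorophenyl group sit on or next to the reacting atoms of this step: `FC(F)(F)[C:1]1=[C:7](C(F)(F)F)[C@:4]2(c3ccccc3Cl)O[C@H:2]1[CH:5]=[CH:8]2>>FC(F)(F)[C:1]#[C:7]C(F)(F)F.Clc1ccccc1-[c:4]1o[cH:2][cH:5][cH:8]1`. As drawn, from left to right, this step is a retro-Diels-Alder loss of an alkyne from a 7-oxanorbornadiene to a furan.

The trifluoromethyl groups stand one each on C1 and C7, the two carbons of the double bond C1-C7. Next to C7 lies C4, a bridgehead carbon with no hydrogen: its four neighbours are the ortho-chlorophenyl group, the bridging oxygen, C7 and C8. Next to C1 lies C2, the other bridgehead, whose four neighbours are one hydrogen, the same oxygen, C1 and C5. The second double bond of the reactant is C8-C5, and each of its two carbons bears one hydrogen.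

The carbon frame of the reactant is a six-membered ring, and a single oxygen links two opposite corners of it. That oxygen and the four carbons on the side of the unsubstituted double bond make up a five-membered ring, which stays intact from reactant to product. The two carbons that bear the trifluoromethyl groups complete the six-membered ring.

One molecule goes in and two come out. Two bonds break, C4-C7 and C2-C1: these are the single bonds that tie the substituted double bond to the two bridgeheads. Neither carbon-oxygen bond of the bridge changes, and no bond forms between atoms that were apart in the reactant. The piece that leaves is an alkyne, `FC(F)(F)[C:1]#[C:7]C(F)(F)F`: C1-C7 rises to a triple bond, and C1 and C7 each bear one trifluoromethyl group and no other substituent. In the five-membered ring, C4-C8 and C5-C2 each rise to a double bond and C8-C5 drops to a single bond. That ring is now the furan `Clc1ccccc1-[c:4]1[cH:8][cH:5][cH:2]o1`, with the ortho-chlorophenyl group on C4, right beside the ring oxygen, and one hydrogen on each of C2, C5 and C8.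

Counted from the reactant at its lowest located minimum; in this class one molecule passes through the saddle point; all at B3LYP-D3(BJ)/def2-SVP, geometries and harmonic frequencies too, as an ideal gas at 298.15 K and 1 atm. Added here are the changes in zero-point energy and thermal enthalpy and the entropy term, which is minus the temperature times the change in entropy. 30.8 kcal/mol in electronic energy, 27.7 kcal/mol in free energy: a correction of -3.1 kcal/mol. By itself the entropy term is -1.6 kcal/mol: on one molecule's way to the saddle point, translation and nearly all rotation stay as they were. Four in five of 196 counted reactions of the class show a correction from -4.4 kcal/mol to -3.0 kcal/mol, median -3.8 kcal/mol; here it lies inside that range. Among these reactions a correction of -3.8 kcal/mol brought the electronic barrier to the one in free energy, within a margin of 0.8 kcal/mol, in at least four cases in five. For this reaction the median correction gives 27.0 kcal/mol, the computed barrier 27.7 kcal/mol: a gap of 0.7 kcal/mol, inside the margin.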